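`CC(=O)c1cccc([C:7]#[N+:1][S-:8])c1.C[CH:9]=[CH2:5]`

C7-C9 and S8-C5 have to be made in the reaction `CC(=O)c1cccc([C:7]#[N+:1][S-:8])c1.C[CH:9]=[CH2:5]>>CC(=O)c1cccc([C:7]2=[N:1][S:8][CH2:5][C@H:9]2C)c1`. These are the two new bonds, and none breaks as drawn. C9-C5 drops to a single bond, and C7-N1, drawn triple on the left, stands double on the right.

Does the count of bonds balance? It does. The nitrile sulfide gives up one of the three bonds between C7 and N1, the alkene gives up one of the two between C9 and C5, and two new single bonds take their place.

Where are the reacting ends of the nitrile sulfide? Its chain runs C7, N1, S8, so C7 and S8 are the two ends. C7 bears the aryl ring, N1 carries a formal positive charge and S8 a formal negative one. The acetyl group stands meta to C7 on the aryl ring, and none of its atoms is among those whose bonds change.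

Which alkene carbon goes to which end? The two alkene carbons differ: C9 bears the methyl group and one hydrogen, and C5 is the methylene end. As drawn, C9 joins C7 and C5 joins S8, so the methyl group stands on the ring carbon next to C7.

What comes out? The ring of the product has five members. Going round it from C7 one meets N1, S8, C5 and C9, and C9 closes back onto C7. C9 is a stereocentre in the product. The formal charges on N1 and S8 are gone, and the aryl ring and the acetyl group stand as they did.

No structure was relaxed in a solvent: each number there rests on single points at the gas-phase geometries and is set against the gas phase; energies are electronic, at B3LYP-D3(BJ)/def2-SVP, the barrier counted from the complex of the two partners; 0.5 kcal/mol or less counts as about the same. For the joining of nitrile sulfide and alkene, the calculation finds a barrier of 13.0 kcal/mol in the gas phase.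

In the conductor-like model acetonitrile raises the barrier by 1.1 kcal/mol and toluene raises it by 0.5 kcal/mol: the second counts as about the same as in the gas phase. In SMD acetonitrile raises the barrier by 1.2 kcal/mol and toluene raises it by 0.8 kcal/mol. The conductor-like model and SMD lie within 0.5 kcal/mol of each other in the barrier, for each solvent.

Charges are IAO charges. The labelled atoms are, as drawn, C7 bearing the aryl ring, N1 beside it, S8 at the end of the chain, C9 carrying the methyl group and C5 the methylene end; C7-C9 and S8-C5 form, C7-N1 goes from a triple to a double bond, and C9-C5 drops to a single bond. The labelled atoms bear about as much charge, whatever its sign, at the transition state as at the reactant end of the path. Of every 100 steps computed alike whose labelled atoms bear about as much charge, signs aside, at the transition state, acetonitrile in the conductor-like model lowers the barrier in 46, leaves it about the same in 36 and raises it in 18: this step is one of the 18 with the higher barrier; in SMD acetonitrile raises this step's barrier.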